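The reaction is `CC(=O)[N:1]=[C:5]=O.[H][H]>>CC(=O)[NH:1][CH:5]=O`. In `CC(=O)[N:1]=[C:5]=O` the nitrogen N1 carries an acetyl group on one side and is doubly bonded to C5 on the other. C5 is the middle carbon of the isocyanate group, with N1 on one side and an oxygen atom on the other. The second reactant, `[H][H]`, is made of Ha and Hb alone.

Which bonds must change? Ha-Hb breaks. C5-Hb forms, and N1-Ha forms. N1-C5, drawn double in the reactant, drops to a single bond in `CC(=O)[NH:1][CH:5]=O`. At the transition state the reacting atoms N1, C5, Hb and Ha make a ring of four atoms.

What would one expect from these structures alone? The forecaster reasoned that a strong, nonpolar bond between the two hydrogens must be cut with no catalyst to help. It thought that the four-membered arrangement would add to the cost, and it expected the barrier to be high on both counts. The forecaster argued that C5 would take up Hb with the character of a hydride, since C5 has two electronegative neighbours. It expected Ha-Hb to stretch before C5-Hb is made. The forecaster judged that the energy released overall would keep the saddle point from the product side, and that the large intrinsic barrier would keep it from the reactant side, so that it should lie in the middle. It expected a single stage, since it pictured no intermediate shoulder on the way.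

Now the path itself, and two conventions to begin with. On the energies, what follows is electronic energy at B3LYP-D3(BJ)/def2-SVP in the gas phase wherever nothing else is named, with each barrier counted from the complex of the two partners. As for the bonds, the bond orders are of Wiberg's kind, in the IAO basis.

Where do the four atoms stand on the reactant side of the stretch? The thing to look at is the distance of each hydrogen from its future partner, set beside the distance between the two hydrogens: 27% into the stretch of the path in which the bonds change, the electronic energy at B3LYP-D3(BJ)/def2-SVP in the gas phase stands at 39.2 kcal/mol above the complex of the two partners; C5-Hb is 1.75 Å long (bond order 0.09), N1-Ha is 1.71 Å long (0.04), Ha-Hb is 0.78 Å long (0.75).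

How high is the top? The climb along this path ends in a 56.6 kcal/mol barrier in electronic energy above the complex of the two partners at B3LYP-D3(BJ)/def2-SVP in the gas phase. A second level on the same geometry yields a 58.4 kcal/mol barrier in electronic energy above the complex of the two partners at ωB97M-V/def2-TZVP//B3LYP-D3(BJ)/def2-SVP in the gas phase. On the height, the blind forecast of 60.0 kcal/mol for the barrier in electronic energy above the complex of the two partners at B3LYP-D3(BJ)/def2-SVP in the gas phase was 3.4 kcal/mol too high.

Where on the stretch does that top lie? The transition state lies at 58% of the stretch of the path in which the bonds change. The blind forecast that the transition state would be central holds: judged by how far the bond changes have come, the transition state is central.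

Do the two new bonds keep pace with each other? In the calculation, along the path C5-Hb and N1-Ha change together. As for the bond between the hydrogens and the new bond at carbon: the blind forecast that Ha-Hb would change before C5-Hb along the path has the bond orders leaning in its favour: they put Ha-Hb ahead, though the lead is not wide enough on every measure for a firm call.

Does anything interrupt the course of the bond changes? The forecast that the path would run in one stage holds: along the path the bonds change in one stage.

What remains is the product end, where the same three distances are worth reading again: 100% into the stretch of the path in which the bonds change, the electronic energy at B3LYP-D3(BJ)/def2-SVP in the gas phase stands at 9.3 kcal/mol above the complex of the two partners; C5-Hb is 1.24 Å long (bond order 0.82), N1-Ha is 1.05 Å long (0.82), Ha-Hb is 1.51 Å long (0.01).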